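Look at what has to happen in this step, `C=C/[C:4](c1ncco1)=[CH:7]\[CH:8]=[CH:1]/[CH3:2]>>C=C[C@H:4](c1ncco1)/[CH:7]=[CH:8]\[CH:1]=[CH2:2]`: the bond H2-C4 has to form and the bond H2-C2 has to break. What else can you read off the drawing? C2 is the methyl carbon at one end of the chain, and H2 is one of its hydrogens. C4, at the other end, carries the vinyl group and a five-membered ring with a nitrogen and an oxygen in it. Between these two ends lie C1, C8 and C7. And the double bonds? They have to shift as well: C2-C1 rises to a double bond, C8-C7 rises to a double bond, C1-C8 drops to a single bond and C7-C4 drops to a single bond. The step drawn here, read from left to right, is a [1,5]-sigmatropic hydrogen shift.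

Where do your numbers come from? Take the saddle point of this shift and the minima on both sides, all optimised at B3LYP-D3(BJ)/def2-SVP in the gas phase. Every other level here is a single point on those optimised structures. Three questions stand open. How high is the barrier at the level of the geometry? What does each of the other levels give? How far does each of those values lie from the geometry's own?

One convention before any energy: unless something else is named, barriers are counted from the reactant at its lowest located minimum and given in electronic energy, in the gas phase, at B3LYP-D3(BJ)/def2-SVP. For this shift the calculation finds a 41.5 kcal/mol barrier in electronic energy above the reactant at its lowest located minimum at B3LYP-D3(BJ)/def2-SVP in the gas phase.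

Now the other levels, one at a time. The next in line brings a 41.9 kcal/mol barrier in electronic energy above the reactant at its lowest located minimum at B3LYP-D3(BJ)/def2-TZVP//B3LYP-D3(BJ)/def2-SVP in the gas phase. Then you meet a 41.2 kcal/mol barrier in electronic energy above the reactant at its lowest located minimum at M06-2X/6-311+G(d,p)//B3LYP-D3(BJ)/def2-SVP in the gas phase. Another single point yields a 41.3 kcal/mol barrier in electronic energy above the reactant at its lowest located minimum at ωB97M-V/def2-TZVP//B3LYP-D3(BJ)/def2-SVP in the gas phase. And the remaining one? It comes to a 41.1 kcal/mol barrier in electronic energy above the reactant at its lowest located minimum at ωB97X-D/6-311+G(d,p)//B3LYP-D3(BJ)/def2-SVP in the gas phase.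

Now leave the saddle point and look at the two ends of the path. For the two minima you start from a 13.5 kcal/mol reaction energy in electronic energy between the reactant and the product, each at its lowest located minimum at B3LYP-D3(BJ)/def2-SVP in the gas phase. The next single point brings an 11.6 kcal/mol reaction energy in electronic energy between the reactant and the product, each at its lowest located minimum at B3LYP-D3(BJ)/def2-TZVP//B3LYP-D3(BJ)/def2-SVP in the gas phase. Then comes an 8.5 kcal/mol reaction energy in electronic energy between the reactant and the product, each at its lowest located minimum at M06-2X/6-311+G(d,p)//B3LYP-D3(BJ)/def2-SVP in the gas phase. Beside it stands a 7.4 kcal/mol reaction energy in electronic energy between the reactant and the product, each at its lowest located minimum at ωB97M-V/def2-TZVP//B3LYP-D3(BJ)/def2-SVP in the gas phase. The series closes with an 8.1 kcal/mol reaction energy in electronic energy between the reactant and the product, each at its lowest located minimum at ωB97X-D/6-311+G(d,p)//B3LYP-D3(BJ)/def2-SVP in the gas phase.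

Back to the barrier: how far does each value lie from the geometry's own? Take the levels in the same order. For the first of the single points, from B3LYP-D3(BJ)/def2-SVP to B3LYP-D3(BJ)/def2-TZVP//B3LYP-D3(BJ)/def2-SVP the barrier, counted from the reactant at its lowest located minimum, moves by 0.4 kcal/mol: the two values count as about the same; both barriers are in electronic energy in the gas phase. For the second, from B3LYP-D3(BJ)/def2-SVP to M06-2X/6-311+G(d,p)//B3LYP-D3(BJ)/def2-SVP the barrier, counted from the reactant at its lowest located minimum, moves by 0.3 kcal/mol: the two values count as about the same; both barriers are in electronic energy in the gas phase. For the third, from B3LYP-D3(BJ)/def2-SVP to ωB97M-V/def2-TZVP//B3LYP-D3(BJ)/def2-SVP the barrier, counted from the reactant at its lowest located minimum, moves by 0.2 kcal/mol: the two values count as about the same; both barriers are in electronic energy in the gas phase. And for the fourth, from B3LYP-D3(BJ)/def2-SVP to ωB97X-D/6-311+G(d,p)//B3LYP-D3(BJ)/def2-SVP the barrier, counted from the reactant at its lowest located minimum, moves by 0.4 kcal/mol: the two values count as about the same; both barriers are in electronic energy in the gas phase.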